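Start with what is attached where in `C/[C:2]([CH:8]=[C:7](O)O)=[CH:3]\N`. C7 is one end of the four-carbon chain and carries two hydroxyl groups. C3 is the other end and carries the amino group. C2, next to C3, bears the methyl group, and C8 sits between C2 and C7 with only a hydrogen. The chain is drawn with double bonds at C7-C8 and C2-C3 and a single bond between them.

The product is `C[C:2]1=[CH:8][C:7](O)(O)[CH:3]1N`. To get there, the two chain ends must join: C7-C3 forms as a new single bond. C7-C8 drops to a single bond, C2-C8 rises to a double bond, and C2-C3 drops to a single bond. At the saddle point the reacting atoms C2, C3, C7 and C8 form a ring of four atoms. In the product, C7 still holds both hydroxyl groups and C3 still holds the amino group, now on neighbouring ring carbons.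

As somebody who makes compounds and only reads calculations, I want to know how high the climb to this ring closure is. I also want to know how much the answer moves when the same structures are handed to another level. How high is the barrier at the level that found the geometries? What do the other two levels give on those structures? Where does the product end of the path lie?

A word on conventions comes before any energy: the level is B3LYP-D3(BJ)/def2-SVP in the gas phase and the energies are given in electronic energy, unless something else is named; a barrier is counted from the minimum at the reactant end of the path.

On the height of the climb, keeping the structures of the saddle point and of the minima on both sides as B3LYP-D3(BJ)/def2-SVP gave them, the barrier in electronic energy above the minimum at the reactant end of the path in the gas phase is 40.8 kcal/mol at B3LYP-D3(BJ)/def2-SVP, 41.1 kcal/mol at B3LYP/def2-SVP and 42.3 kcal/mol at M06-2X/def2-TZVP.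

Next the energy of the ring against the open chain. For the level of the geometries the calculation gives a reaction energy in electronic energy between the minima at the two ends of the path at B3LYP-D3(BJ)/def2-SVP in the gas phase that comes to 14.9 kcal/mol. Leaving the structures alone, it gives a reaction energy in electronic energy between the minima at the two ends of the path at B3LYP/def2-SVP//B3LYP-D3(BJ)/def2-SVP in the gas phase that comes to 14.9 kcal/mol. The third level gives a reaction energy in electronic energy between the minima at the two ends of the path at M06-2X/def2-TZVP//B3LYP-D3(BJ)/def2-SVP in the gas phase that comes to 11.8 kcal/mol.

Now the shifts in the barrier, taken in that order of levels. By the calculation, going from B3LYP-D3(BJ)/def2-SVP to B3LYP/def2-SVP//B3LYP-D3(BJ)/def2-SVP, in electronic energy in the gas phase, moves the barrier, counted from the minimum at the reactant end of the path, by 0.3 kcal/mol, which counts as about the same. Then, going from B3LYP-D3(BJ)/def2-SVP to M06-2X/def2-TZVP//B3LYP-D3(BJ)/def2-SVP, in electronic energy in the gas phase, raises the barrier, counted from the minimum at the reactant end of the path, by 1.5 kcal/mol.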